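`C[Si](C)(C)C[C-:3]([CH:8]=[CH2:6])[N+:2]#[C:9]C>>C[Si](C)(C)C[C:3]1=[CH:8][CH2:6][C:9](C)=[N:2]1`

`CO[C-:3]([CH:8]=[CH2:6])[N+:2]#[C:9]C>>CO[C:3]1=[CH:8][CH2:6][C:9](C)=[N:2]1`

The two reactions drawn here belong to one class: read from left to right, each is a 1,5-electrocyclisation of a C-vinyl nitrile ylide.

Both reactions run on the same five-atom chain: the terminal methylene carbon C6, the vinyl carbon C8, the negatively charged carbon C3, the positively charged nitrogen N2, and the nitrile carbon C9, which carries a methyl group. Each reactant is an open chain, with a carbon-nitrogen triple bond at one end and a carbon-carbon double bond at the other. To make the ring, the two ends of that chain must join. C9-C6 forms, and no bond breaks in either reaction. C3-C8 rises to a double bond and C8-C6 drops to a single bond. The carbon-nitrogen triple bond is drawn as a double bond in the product. Each product is a neutral five-membered ring of four carbons and one nitrogen. One group is changed, and it sits on C3. In the (trimethylsilyl)methyl member, C3 bears a methylene carbon joined to a silicon with three methyl groups. In the methoxy member, C3 bears an oxygen with one methyl group. C3 is the middle atom of the chain and stands at neither end of the new bond: C8 lies between it and C6, and N2 between it and C9. The group stays outside the ring, on the ring carbon next to nitrogen.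

Two barriers that lie 1.0 kcal/mol or less apart count as too close to call; the zero of both barriers is the reactant at its lowest located minimum; the energies at both levels rest on the geometries optimised at B3LYP-D3(BJ)/def2-SVP; electronic energy and the gas phase hold for every barrier here. At B3LYP-D3(BJ)/def2-SVP the barrier is 12.9 kcal/mol for the (trimethylsilyl)methyl member and 10.1 kcal/mol for the methoxy member: the methoxy member has the lower one, by 2.8 kcal/mol. The (trimethylsilyl)methyl member comes to a barrier of 12.2 kcal/mol at B3LYP-D3(BJ)/def2-TZVP, the methoxy member to one of 9.6 kcal/mol: the two lie 2.6 kcal/mol apart, and the methoxy member has the lower barrier. The (trimethylsilyl)methyl member's barrier moves by -0.7 kcal/mol from B3LYP-D3(BJ)/def2-SVP to B3LYP-D3(BJ)/def2-TZVP, the methoxy member's by -0.5 kcal/mol; the methoxy member's barrier less the (trimethylsilyl)methyl member's makes a gap of -2.8 kcal/mol before the change and of -2.6 kcal/mol after, a move of 0.2 kcal/mol. Across 112 counted pairs of 98 reactions in this class, 0.5 kcal/mol is the median size of a barrier's move and 0.2 kcal/mol that of a gap's; eight of ten gaps move by 0.5 kcal/mol or less; where the gap is called at B3LYP-D3(BJ)/def2-SVP, in 57 pairs, the order holds at B3LYP-D3(BJ)/def2-TZVP in 51, turns in none and is too close to call in 6; the count holds this pair too. As for a further pair of this class, take the gap at B3LYP-D3(BJ)/def2-SVP as the estimate of the gap at B3LYP-D3(BJ)/def2-TZVP, usually to within 0.5 kcal/mol; the barriers themselves move at least twice as far: 0.5 kcal/mol in the median against 0.2 kcal/mol; these numbers leave aside how near either level comes to the truth. The gap of this pair moves by 0.2 kcal/mol, which lies within the 0.5 kcal/mol of eight in ten; the methoxy member has the lower barrier at B3LYP-D3(BJ)/def2-SVP and at B3LYP-D3(BJ)/def2-TZVP alike: the order holds.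

How often such an estimate holds was counted on some computed cases of the class; for further cases it may hold less often.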